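`C[C:4]1=[CH:10][C@H:7]2[C:5](=O)[O:1][C@:8]1(C(F)(F)F)[CH:3]=[CH:2]2`

Notes on this step, for later. C8 carries the trifluoromethyl group and is bonded to the lactone oxygen O1, to C3 and to C4. Its neighbour C4 carries a methyl group and is double-bonded to C10. C7, the other bridgehead, carries one hydrogen and is bonded to the carbonyl carbon C5, to C10 and to C2. C2-C3 is the second drawn double bond of the ring. C5 and O1 form the bridge between C7 and C8.

The step as drawn: `C[C:4]1=[CH:10][C@H:7]2[C:5](=O)[O:1][C@:8]1(C(F)(F)F)[CH:3]=[CH:2]2>>O=[C:5]=[O:1].C[c:4]1[c:8](C(F)(F)F)[cH:3][cH:2][cH:7][cH:10]1`. The step drawn here, read from left to right, is a retro-Diels-Alder loss of carbon dioxide from the bicyclic adduct of a 2-pyrone and an alkyne.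

Two bonds break, C7-C5 and C8-O1. O1-C5 rises to a double bond in carbon dioxide, and the ring of C2, C3, C8, C4, C10 and C7 stays behind as a benzene ring, with the methyl group on C4 and the trifluoromethyl group on C8.

The forecaster reasoned that C8-O1 would stretch first because a polar bond should be easier to elongate. It expected C7-C5 to trail that bond on a path of one single stage. The forecaster judged that the large driving force would place the transition state early. It argued that the gain of a benzene ring and of carbon dioxide should bring the barrier considerably below what simple bond cleavage would demand.

A note on conventions: energies are given in electronic energy at B3LYP-D3(BJ)/def2-SVP in the gas phase, unless something else is named, and a barrier is counted from the minimum at the reactant end of the path. Also, the bond orders are of Wiberg's kind, in the IAO basis.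

Where does the transition state lie? The transition state lies at 36% of the stretch of the path in which the bonds change. The bonds to watch there are C7-C5 and C8-O1. 36% into the stretch of the path in which the bonds change, the electronic energy at B3LYP-D3(BJ)/def2-SVP in the gas phase stands at 16.1 kcal/mol above the minimum at the reactant end of the path; C7-C5 is 1.75 Å long (bond order 0.65), C8-O1 is 1.92 Å long (0.44).

How high is the barrier? The calculation gives a barrier in electronic energy above the minimum at the reactant end of the path at ωB97M-V/def2-TZVP//B3LYP-D3(BJ)/def2-SVP in the gas phase that comes to 21.5 kcal/mol. Beside it stands a barrier in electronic energy above the minimum at the reactant end of the path at B3LYP-D3(BJ)/def2-SVP in the gas phase that comes to 16.1 kcal/mol. The blind forecast of 25.0 kcal/mol for the barrier in electronic energy above the minimum at the reactant end of the path at B3LYP-D3(BJ)/def2-SVP in the gas phase came out 8.9 kcal/mol too high.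

On position along the path, the blind forecast that the transition state would be early holds: judged by how far the bond changes have come, the transition state is early. C8-O1 is further along than C7-C5 at the transition state.

And do C8-O1 and C7-C5 change together or one after the other? The blind forecast that C8-O1 would change before C7-C5 along the path has the numbers leaning in its favour: they put C8-O1 ahead, though not by enough on every measure for a firm call.

Now the shape of the profile. The forecast that the path would run in one stage holds: the path runs in one stage.

Back to C7-C5 and C8-O1 once more. 75% into the stretch of the path in which the bonds change, the electronic energy at B3LYP-D3(BJ)/def2-SVP in the gas phase stands at 4.5 kcal/mol below the minimum at the reactant end of the path; C7-C5 is 2.15 Å long (bond order 0.19), C8-O1 is 2.19 Å long (0.07). The point at 75% of that stretch is not the path's end: its energy stands 50.1 kcal/mol above the minimum at the product end of the path. The step as a whole has a -54.6 kcal/mol reaction energy in electronic energy between the minima at the two ends of the path at B3LYP-D3(BJ)/def2-SVP in the gas phase.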